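Student: How high is the barrier when `[H]/N=C\C=C` and `[H]/N=C(\C)O` join to give `[H]/N=C(\C)NC(O)C=C`, and what does the saddle point look like?

Let me begin with what a forecaster had in hand before any number existed. It saw the drawn structures, the list of bonds that change, and the method to be used. It saw no energy and no distance. The labelled reaction is `[H]/[N:7]=[CH:5]\C=C.[H]/N=[C:2](\C)[OH:8]>>[H]/N=[C:2](\C)[NH:7][CH:5](C=C)[OH:8]`. Read off the drawing, the new bonds are C2-N7 and O8-C5, while C2-O8 breaks, and the double bond C5-N7 drops to a single bond. The hydroxyl group sits on C2 in the reactant and on C5 in the product. The four reacting atoms make a ring of four at the transition state.

From these structures the forecaster reasoned as follows. It pictured N7 as the nucleophile, with a lone pair that would attack C2. The forecaster judged C2 to be electrophilic, since that carbon bears both a doubly bonded nitrogen and the hydroxyl oxygen. The forecaster argued that the new bonds would draw on lone pairs of nitrogen and oxygen, and that this should spare the small ring some of its cost. It thought, too, that packing the bond changes into one small ring and disturbing the conjugation of both reactants should keep the barrier from being small. The forecaster reasoned that C2 would take up the nucleophile before its oxygen departs, so it expected a fairly short C2-N7 at the transition state. It expected C2-O8 to be stretched there but not yet broken. With one bond made to a good extent and the other only partly broken, the forecaster concluded that the transition state would be central.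

Now to the calculation, geometry before energy. The saddle point shows lengths of 1.48 Å for C2-N7 and 2.43 Å for O8-C5 and 2.06 Å for C2-O8 at the transition state. For what comes next you need a convention: the charges are IAO charges and the bond orders are of Wiberg's kind, in the IAO basis, at B3LYP-D3(BJ)/def2-SVP on the data set's geometries. On that scale the calculation gives a bond order of 0.90 for C2-N7 at the transition state, a bond order of 0.30 for C2-O8 and a bond order of 0.17 for O8-C5. For the fourth bond of the ring it gives a bond order of 1.60 for C5-N7. On how far each bond has changed: C2-N7 has made 80% of its change in bond order, and C2-O8 has made 72% of its change in bond order. For the carbon-oxygen bond that forms, O8-C5 has made 18% of its change in bond order. As a mean, on average the three forming and breaking bonds stand at 57% of their change in bond order. The oxygen in the ring carries a charge of -0.82 e on O8.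

The energies need a convention as well: unless something else is named, an energy here is an electronic energy at B3LYP-D3/TZVP in the gas phase, and a barrier is counted from the separate reactants, each as the data set optimised it on its own. The energies are the RGD1 data set's own, at B3LYP-D3/TZVP; the set assigned the saddle point to this reaction with a trained classifier and reports no path followed from it at a DFT level; bond orders and charges are ours, at B3LYP-D3(BJ)/def2-SVP on the data set's geometries. For the forward direction the calculation gives a barrier of 51.6 kcal/mol in electronic energy at B3LYP-D3/TZVP in the gas phase (above the separate reactants, each as the data set optimised it on its own). Across the whole step it gives a reaction energy of -14.2 kcal/mol in electronic energy at B3LYP-D3/TZVP in the gas phase (between the molecules of the two sides, each as the data set optimised it on its own). For the way back it gives a reverse barrier in electronic energy at B3LYP-D3/TZVP in the gas phase (above the product as the data set optimised it on its own) that comes to 65.8 kcal/mol.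

That leaves the verdicts, item by item. On the new carbon-nitrogen bond: the blind forecast of 1.68 Å for C2-N7 at the transition state is 0.20 Å longer than the calculated value. On the breaking carbon-oxygen bond: the forecast of 1.95 Å for C2-O8 is 0.11 Å shorter than the calculated value and counts as a hit. On the position of the saddle point: the blind forecast that the transition state would be central holds: this is a central transition state. On the height: the blind forecast of 36.0 kcal/mol for the barrier in electronic energy at B3LYP-D3/TZVP in the gas phase (above the separate reactants, each as the data set optimised it on its own) lies 15.6 kcal/mol under the calculated value.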